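The first thought on seeing `C=C/[CH:6]=[N+:7](/C)[CH2-:3].COC[CH:2]=[CH2:1]>>C=C[C@H:6]1[N:7](C)[CH2:3][C@@H:2](COC)[CH2:1]1` would be of an alkene with no activating group. As drawn, from left to right, this step is a 1,3-dipolar cycloaddition of an azomethine ylide to an alkene. Of the two molecules, partner A is `C=C/[CH:6]=[N+:7](\[CH2-:3])C`, which bears C3, C6 and N7, and partner B is `[CH2:1]=[CH:2]COC`, which bears C1 and C2. N7 stands between the two carbon ends of partner A and carries a methyl group. C6 carries the vinyl group, and C3 is a methylene end. On partner B, C1 is the terminal alkene carbon and C2 bears the methoxymethyl group. As drawn, C6-C1 and C3-C2 are the two new bonds, C6-N7 drops to a single bond, and C1-C2 drops to a single bond. The product ring holds five atoms: N7, C3, C2, C1 and C6.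

The forecaster reasoned that the vinyl group on C6 would stabilise the dipole by conjugation. It reasoned that this dipole and a plain alkene would leave an orbital gap that is not small. It inferred the height of the barrier from that gap. For the geometry, the forecaster expected C1 to carry the larger coefficient of the alkene acceptor orbital. It reasoned that C6 would be the more polarizable end of the dipole. The forecaster expected C6-C1 to be the shorter of the two forming bonds at the saddle point. C3-C2 should stay longer, and the methoxymethyl group on C2 should slow its closure. The forecaster judged that both new bonds would be only partly developed at that point. It concluded that the partners would stay largely intact and that the transition state would lie early on the path.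

Now the calculation. Along the path the bonds change in one stage. It locates a saddle point between the complex and the product, with a single imaginary frequency of 297i cm-1.

Attention goes to C6-C1, the bond that joins the vinyl-bearing carbon to the terminal alkene carbon. The product has C6-C1 at 1.54 Å at the product end of the path, whereas the optimised saddle point has C6-C1 at 2.51 Å at the transition state. The forecast of 2.22 Å for C6-C1 turned out 0.29 Å too short.

Across the ring, C3-C2 links the methylene end to the carbon that bears the methoxymethyl group. The finished ring has C3-C2 at 1.55 Å at the product end of the path, and the saddle point has C3-C2 at 2.34 Å at the transition state. The forecast of 2.32 Å for C3-C2 turned out 0.02 Å too short, which counts as a hit. The guess that C6-C1 would be the shorter forming bond did not hold: C3-C2 is the shorter at the saddle point.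

The motion that crosses the saddle point involves both of these bonds. In the imaginary mode, C6-C1 makes up 39% of the stretching of the two forming bonds in the imaginary mode, and C3-C2 makes up 61% of the stretching of the two forming bonds in the imaginary mode.

Lengths are one measure of the structure, and electron sharing is another. The charges are IAO charges and the bond orders are of Wiberg's kind, in the IAO basis, at B3LYP-D3(BJ)/def2-SVP. On this measure the saddle point has a C6-C1 bond order of 0.24 at the transition state and a C3-C2 bond order of 0.29. The bonds of the old framework stand at a C6-N7 bond order of 1.26, a C1-C2 bond order of 1.63 and an N7-C3 bond order of 1.32. Expressed as progress, C6-C1 has made 23% of its change in bond order, and C3-C2 has made 28% of its change in bond order. On average the two forming bonds stand at 25% of their change in bond order, and the structure has a synchronicity of 0.89 at the transition state. The blind forecast that the transition state would be early holds: the saddle point is early.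

Charges give a further view of the four reacting carbons. The path takes the methylene end from C3 with a charge of -0.35 e at the reactant end of the path to C3 with a charge of -0.26 e at the transition state. The vinyl-bearing end goes from C6 with a charge of -0.18 e at the reactant end of the path to C6 with a charge of -0.12 e at the transition state. On the alkene, the terminal carbon goes from C1 with a charge of -0.29 e at the reactant end of the path to C1 with a charge of -0.32 e at the transition state. The carbon with the methoxymethyl group goes from C2 with a charge of -0.15 e at the reactant end of the path to C2 with a charge of -0.17 e at the transition state.

The frontier orbitals of the separate partners come next. Partner A has the HOMO of partner A at -4.2 eV at B3LYP-D3(BJ)/def2-SVP and the LUMO of partner A at -0.9 eV at B3LYP-D3(BJ)/def2-SVP. Partner B has the HOMO of partner B at -7.0 eV at B3LYP-D3(BJ)/def2-SVP and the LUMO of partner B at 0.0 eV at B3LYP-D3(BJ)/def2-SVP. The gap from the HOMO of partner A to the LUMO of partner B at B3LYP-D3(BJ)/def2-SVP, 4.2 eV, is smaller than the gap from the HOMO of partner B to the LUMO of partner A at B3LYP-D3(BJ)/def2-SVP, 6.1 eV.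

Energies remain. What follows is electronic energy at PBE0-D3(BJ)/def2-TZVP on geometries from B3LYP-D3(BJ)/def2-SVP in the gas phase, with each barrier counted from the complex of the two partners, wherever nothing else is named. Across the whole step the calculation arrives at a reaction energy that comes to -60.2 kcal/mol in electronic energy between the minima at the two ends of the path at PBE0-D3(BJ)/def2-TZVP//B3LYP-D3(BJ)/def2-SVP in the gas phase. Bringing each partner into its saddle-point geometry has a cost: the electronic distortion energy of partner A at B3LYP-D3(BJ)/def2-SVP in the gas phase, 8.0 kcal/mol, is larger than that of partner B, 5.6 kcal/mol. Opposite that cost stands an electronic interaction energy of -15.4 kcal/mol between the two distorted partners at the transition state at B3LYP-D3(BJ)/def2-SVP in the gas phase.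

The height of the barrier is the remaining question. Level after level on the same structures (the saddle point and the minima on both sides, from B3LYP-D3(BJ)/def2-SVP), the barrier in electronic energy above the complex of the two partners in the gas phase reads 3.9 kcal/mol at B3LYP-D3(BJ)/def2-SVP, 5.9 kcal/mol at B3LYP/6-31G(d), 3.2 kcal/mol at B3LYP-D3(BJ)/6-31G(d), 5.6 kcal/mol at ωB97X-D/6-311+G(d,p) and 3.6 kcal/mol at PBE0-D3(BJ)/def2-TZVP. The blind forecast of 16.0 kcal/mol for the barrier in electronic energy above the complex of the two partners at PBE0-D3(BJ)/def2-TZVP//B3LYP-D3(BJ)/def2-SVP in the gas phase turned out 12.4 kcal/mol too high.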